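In the reaction `CS[C:1](=[S:7])[O:8][c:5]1ccc(-c2cccc(C#N)c2)cc1>>CS[C:1]([S:7][c:5]1ccc(-c2cccc(C#N)c2)cc1)=[O:8]`, the left-hand structure has oxygen O8 as a bridge between the ring carbon C5 and the carbon C1. As drawn, from left to right, this step is a 1,3 shift of an aryl group from oxygen to sulfur in O-aryl thiono compounds. Three groups sit on C1 in the reactant: the bridging O8, the thione sulfur S7 through a double bond, and a methylthio group. S7 is bonded to C1 alone and carries no other group, and O8, C1 and S7 make up a three-atom unit with C5 attached at its oxygen end. C5 belongs to a six-membered benzene ring, and each of its two ring neighbours carries a hydrogen. The ring position opposite C5 bears a second benzene ring, which holds a cyano group meta to the bond joining the two rings. At the aryl carbon, C5-S7 forms and C5-O8 breaks. Within the three-atom unit, O8-C1 rises to a double bond and C1-S7 drops to a single bond. In the product, C5 bears sulfur in place of oxygen, S7 links the ring to C1, and C1 bears the carbonyl oxygen O8 beside its methylthio group. Geometries from B3LYP-D3(BJ)/def2-SVP; on them electronic energies in the gas phase, barriers from the reactant at its lowest located minimum. 39.6 kcal/mol at B3LYP-D3(BJ)/def2-SVP, 37.4 kcal/mol at B3LYP-D3(BJ)/def2-TZVP: this step's barrier moves by -2.2 kcal/mol between the two. For that change the class's median is -2.3 kcal/mol over 253 steps computed alike; eight of ten lie between -2.5 kcal/mol and -1.9 kcal/mol; this step lies inside that span. Take the barrier at B3LYP-D3(BJ)/def2-SVP of a next step computed alike and add the median of its class; the barrier at B3LYP-D3(BJ)/def2-TZVP should lie within 0.4 kcal/mol of that: among the steps counted the allowance covered eight of ten or more. With nothing added this step's barriers at B3LYP-D3(BJ)/def2-SVP and at B3LYP-D3(BJ)/def2-TZVP lie 2.2 kcal/mol apart; the sum with the median, 37.3 kcal/mol, is 0.1 kcal/mol off, within the allowance. The 253 steps counted include this step.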